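Which groups sit on or next to the reacting atoms of `FC(F)(F)[C:1]#[N+:7][S-:3].CC(=O)[C:9]#[CH:5]>>CC(=O)[c:9]1[s:3][n:7][c:1](C(F)(F)F)[cH:5]1`? On the nitrile sulfide, a trifluoromethyl group sits on C1. On the alkyne, an acetyl group sits on C9, and C5 carries a hydrogen.

The step drawn here, read from left to right, is a 1,3-dipolar cycloaddition of a nitrile sulfide to an alkyne.

What does each molecule bring to the step? The nitrile sulfide is a chain of three atoms, C1, N7 and S3. C1 and N7 are joined by a triple bond, N7 bears a formal positive charge and S3 bears a formal negative charge. C1 and S3 are the two ends of the chain, and S3 has no substituent. The alkyne is a ketone as well: its triple bond joins C5 and C9, C5 is the terminal carbon, and C9 is bonded to the carbonyl carbon of the acetyl group.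

Which bonds form? Two bonds form, C1-C5 and S3-C9.

Which end of the chain meets which alkyne carbon? The carbon end, with its trifluoromethyl group, bonds to the hydrogen-bearing C5. The sulfur end bonds to C9, the carbon with the acetyl group.

What becomes of the two triple bonds? C1-N7 and C5-C9 are each drawn triple in the reactants, and each is drawn as a ring bond in the product.

What is new in the product? It has a five-membered ring of S3, N7, C1, C5 and C9, and it carries no formal charges. The trifluoromethyl group on C1 stands next to N7, the acetyl group on C9 stands next to S3, and C5 keeps its hydrogen.

Barriers from the complex of the two partners, in electronic energy, in the gas phase, on geometries optimised at B3LYP-D3(BJ)/def2-SVP. Counted from the separated molecules this step's barrier at B3LYP-D3(BJ)/def2-SVP is 0.4 kcal/mol: the two first bind to a complex 7.4 kcal/mol below them, and it is from that complex that the climb to the saddle point starts; so the barriers here count from it. One caution: in a basis of this size each partner borrows the other's basis functions once the two are close, which lowers the complex and the transition state by a few kcal/mol against the separated molecules (basis-set superposition).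

This step's barrier reads 7.8 kcal/mol at B3LYP-D3(BJ)/def2-SVP and 10.2 kcal/mol at ωB97M-V/def2-TZVP, a move by +2.4 kcal/mol. In its class, 363 steps computed alike, the same change comes to +2.1 kcal/mol in the median and to between +0.8 kcal/mol and +3.1 kcal/mol in eight of ten: this step lies inside that span. Add the class's median to a barrier at B3LYP-D3(BJ)/def2-SVP: in eight of ten or more of these steps the sum lay within 1.3 kcal/mol of the barrier at ωB97M-V/def2-TZVP; on a next step of the class allow for as much. On this step itself 7.8 kcal/mol with the median added gives 9.9 kcal/mol, 0.3 kcal/mol from the 10.2 kcal/mol at ωB97M-V/def2-TZVP: within that allowance; without the median added the miss is 2.4 kcal/mol; this step is itself among the 363 steps counted.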